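Start with the frontier orbitals of the two molecules on the board, where partner A is `CS(=O)(=O)[N:3]=[N+:7]=[N-:6]`, which bears N3, N6 and N7, and partner B is `[CH:4]#[C:1]COC`, which bears C1 and C4. Partner A has the HOMO of partner A at -8.3 eV at B3LYP-D3(BJ)/def2-SVP and the LUMO of partner A at -2.1 eV at B3LYP-D3(BJ)/def2-SVP. Partner B has the HOMO of partner B at -7.4 eV at B3LYP-D3(BJ)/def2-SVP and the LUMO of partner B at 0.6 eV at B3LYP-D3(BJ)/def2-SVP. Which filled orbital lies closer to which empty one? The gap from the HOMO of partner A to the LUMO of partner B at B3LYP-D3(BJ)/def2-SVP, 8.8 eV, is larger than the gap from the HOMO of partner B to the LUMO of partner A at B3LYP-D3(BJ)/def2-SVP, 5.3 eV.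

Now write out the reaction as drawn, with the reacting atoms labelled: `CS(=O)(=O)[N:3]=[N+:7]=[N-:6].COC[C:1]#[CH:4]>>COC[c:1]1[n:6][n:7][n:3](S(C)(=O)=O)[cH:4]1`. As drawn, from left to right, this step is a 1,3-dipolar cycloaddition of an azide to an alkyne.

What do you read off these structures? Two bonds must form, N3-C4 and N6-C1, and no bond breaks as drawn. The product is a five-membered ring. In partner A, N7 stands between N3 and N6, and N3 carries the methylsulfonyl group. In partner B, C1 carries the methoxymethyl group and C4 carries a hydrogen. So the two ends of the new ring differ in what they carry. Does one new bond then run ahead of the other, or do they grow as a pair? And how far has the system travelled when it reaches the saddle point?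

Look at that saddle point. The optimised structure has 2.18 Å for N3-C4 and 2.19 Å for N6-C1 at the transition state. Before you read how far each bond has come, a word on terms: by bond order is meant the Wiberg bond order in the IAO basis, by charge the IAO charge. The bond order of N3-C4 at the transition state, 0.28, and that of N6-C1, 0.30, are about the same. At the transition state, N6-C1 and N3-C4 are about equally far along, with a synchronicity of 1.00 at the transition state. And along the way? Along the path N6-C1 and N3-C4 change together, and the path has a single stage. What of the bonds inside each partner? The calculation has N7-N6 with a bond order of 2.17 at the transition state and C4-C1 with a bond order of 2.53. Where between the two ends does this point lie? On average the two forming bonds stand at 22% of their change in bond order, and the transition state is early.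

Do the charges on the bonding atoms shift on the way there? Compare N3 with a charge of -0.54 e at the reactant end of the path with N3 with a charge of -0.46 e at the transition state. On the other partner, compare C4 with a charge of -0.21 e at the reactant end of the path with C4 with a charge of -0.18 e at the transition state.

Now for energies: what follows is enthalpy at B3LYP-D3(BJ)/def2-SVP in the gas phase, with each barrier counted from the separated molecules, wherever nothing else is named. What does it cost to bend each partner into shape? The electronic distortion energy of partner A at B3LYP-D3(BJ)/def2-SVP in the gas phase, 22.0 kcal/mol, is larger than that of partner B, 6.3 kcal/mol. Set against that cost is an electronic interaction energy of -15.9 kcal/mol between the two distorted partners at the transition state at B3LYP-D3(BJ)/def2-SVP in the gas phase.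

So how high is the step, and how much does the answer depend on the method? Keeping the structures of the saddle point and of the minima on both sides as B3LYP-D3(BJ)/def2-SVP gave them, the barrier in enthalpy above the separated molecules in the gas phase is 12.8 kcal/mol at B3LYP-D3(BJ)/def2-SVP, 16.6 kcal/mol at B3LYP-D3(BJ)/def2-TZVP, 21.5 kcal/mol at M06-2X/def2-TZVP and 21.1 kcal/mol at ωB97X-D/def2-TZVP. Surround the molecules with a continuum, and what happens? The barrier, counted from the separated molecules, rises by 1.4 kcal/mol on the way from the gas phase into the SMD (solvation model based on density) continuum model of acetonitrile, at B3LYP-D3(BJ)/def2-SVP, in electronic energy. And where does the step end? It ends with a -65.9 kcal/mol reaction energy between the separate, relaxed molecules of the two sides, in enthalpy at B3LYP-D3(BJ)/def2-SVP in the gas phase.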